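How can these two molecules join into a ring, and what does each way of joining involve?

Two new bonds have to form, and each links one end of the dipole `[CH:4]#[N+:7][S-:8]`, C4 or S8, to one end of the carbonyl double bond in the ketone `COC[C:1](c1ncco1)=[O:2]`, C1 or O2. The dipole has a hydrogen on C4, a triple bond between C4 and N7, a formal plus charge on N7 and a formal minus charge on S8. The ketone carries a methoxymethyl group and an oxazole ring on C1.

One pairing is the carbon to dipole sulfur path, `[CH:4]#[N+:7][S-:8].COC[C:1](c1ncco1)=[O:2]>>COC[C@:1]1(c2ncco2)[S:8][N:7]=[CH:4][O:2]1`, in which C4-O2 forms and S8-C1 forms. Its product `COC[C@@:1]1(c2ncco2)[O:2][CH:4]=[N:7][S:8]1` is a five-membered ring. Nothing breaks outright here: O2-C1 drops to a single bond, and C4-N7 is drawn triple in the dipole and double in the ring.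

The other pairing puts C4 on C1 and S8 on O2. The carbon to dipole carbon path: this way round is one of two ways in which these two partners could add; calculation alone does not settle which way such partners take in an experiment. Drawn out, that reaction is `[CH:4]#[N+:7][S-:8].COC[C:1](c1ncco1)=[O:2]>>COC[C@:1]1(c2ncco2)[CH:4]=[N:7][S:8][O:2]1`, in which C4-C1 forms and S8-O2 forms. Its product `COC[C@:1]1(c2ncco2)[CH:4]=[N:7][S:8][O:2]1` is again a five-membered ring. Here too C1-O2 drops to a single bond, and C4-N7 is drawn double in the ring.

That leaves three open questions. How far apart are the reacting atoms at each saddle point? How high is each barrier? Which charges differ between the two saddle points?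

Before we go on, note that bond orders are Wiberg bond orders in the IAO basis and charges are IAO charges, at B3LYP-D3(BJ)/def2-SVP. Take the geometry of the saddle points. The optimised structures have 1.98 Å for C4-O2 and 2.62 Å for S8-C1 at the transition state of the carbon to dipole sulfur path, and 1.95 Å for C4-C1 and 2.47 Å for S8-O2 at the transition state of the carbon to dipole carbon path. As for position along each path, the transition state is early in both paths.

Now the heights. For these, read every energy as electronic energy at ωB97M-V/def2-TZVP on geometries from B3LYP-D3(BJ)/def2-SVP in the gas phase unless the sentence names something else, and every barrier as measured from the separated molecules. Compare the two pairings: going from the carbon to dipole sulfur path to the carbon to dipole carbon path raises the barrier in electronic energy above the separated molecules at ωB97M-V/def2-TZVP//B3LYP-D3(BJ)/def2-SVP in the gas phase by 9.4 kcal/mol, from 6.5 kcal/mol to 15.9 kcal/mol. On these numbers, the carbon to dipole sulfur path is favoured over the carbon to dipole carbon path, of the paths computed. For comparison, the barrier in electronic energy above the separated molecules at B3LYP-D3(BJ)/def2-SVP in the gas phase on the carbon to dipole carbon path, 11.4 kcal/mol, is higher than that on the carbon to dipole sulfur path, 2.9 kcal/mol. The products have their own numbers too: the reaction energy in electronic energy between the separate, relaxed molecules of the two sides at ωB97M-V/def2-TZVP//B3LYP-D3(BJ)/def2-SVP in the gas phase on the carbon to dipole sulfur path, -40.3 kcal/mol, is lower than that on the carbon to dipole carbon path, -26.3 kcal/mol.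

What sets the two saddle points apart in charge? The sulfur atom S8 bonds to C1 on one path and to O2 on the other. Here, the charge on S8 at the transition state of the carbon to dipole sulfur path, 0.04 e, is more negative than that at the transition state of the carbon to dipole carbon path, 0.25 e. On the ketone side, the calculation has O2 with a charge of -0.42 e at the transition state of the carbon to dipole sulfur path and C1 with a charge of 0.28 e. The other saddle point has O2 with a charge of -0.46 e at the transition state of the carbon to dipole carbon path and C1 with a charge of 0.23 e. The remaining end of the dipole is C4, bonded to O2 on one path and to C1 on the other. There, the charge on C4 at the transition state of the carbon to dipole carbon path, -0.02 e, is more negative than that at the transition state of the carbon to dipole sulfur path, 0.08 e.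

Does the charge on C4 go along with the barrier here?

In this pair the lower barrier in electronic energy above the separated molecules at ωB97M-V/def2-TZVP//B3LYP-D3(BJ)/def2-SVP in the gas phase goes with the more positive charge on C4 at the transition state.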